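Let us start with what is drawn. One partner is formaldehyde, `[O:6]=[CH2:9]`, with nothing but hydrogens on C9. The other is `C[C:1]([OH:7])([NH2:2])[CH2:5]N`. Its carbon C1 carries four different things: a methyl group, the amino nitrogen N2, the hydroxyl oxygen O7 with its hydrogen H7, and the methylene carbon C5, which in turn bears a second amino group. The products are `C[C:1](=[O:7])[NH2:2]` and `N[CH2:5][CH2:9][OH:6]`. Reading across the arrow, C9-C5 forms and O6-H7 forms, while C5-C1 breaks and H7-O7 breaks. In the drawing C1-O7 rises to a double bond, and C9-O6 drops to a single bond. The atoms C1, O7, H7, O6, C9 and C5 make up a six-membered ring at the transition state, and N2 stands outside it.

What would one say with only these drawings in hand? The forecaster reasoned that C1 would end as an amide carbon and that this should pull the reaction along. It thought that C9 would take up the incoming carbon easily. Against this, the forecaster argued that the amino group on C5 would do nothing for negative character on that carbon, so the carbon-carbon cleavage was expected to be the costly part of the barrier. On timing, the forecaster pictured the shift of H7 as the cheap motion, so that H7-O7 would change before C5-C1. From that delay the forecaster inferred that the path would run in two stages through its one transition state. The forecaster judged that the energy release should keep the transition state from coming late, and that the extent of rearrangement should keep it from coming early, so the guess was central.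

Now we walk the path. Two conventions go up on the board. On energies, what follows is electronic energy at B3LYP-D3(BJ)/def2-SVP in the gas phase wherever nothing else is named, with each barrier counted from the complex of the two partners. On the bonds, by bond order is meant the Wiberg bond order in the IAO basis, by charge the IAO charge.

We look at the four ring bonds that form or break, starting at the reactant end: at 1% of the stretch of the path in which the bonds change the electronic energy at B3LYP-D3(BJ)/def2-SVP in the gas phase is 31.6 kcal/mol above the complex of the two partners, with C9-C5 at 2.60 Å (bond order 0.04), O6-H7 at 1.77 Å (0.07), C5-C1 at 1.83 Å (0.81), H7-O7 at 0.97 Å (0.80).

The next place to stop is the middle of the stretch, with our eyes on the same four bonds, the two to C5 and the two to H7: at 50% of that stretch the energy is 49.0 kcal/mol, with C9-C5 at 2.20 Å (bond order 0.48), O6-H7 at 1.44 Å (0.25), C5-C1 at 2.41 Å (0.24), H7-O7 at 1.06 Å (0.61).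

Where does the top sit between these stops? In the calculation, the transition state comes at 42% of the stretch of the path in which the bonds change. On its position, the blind forecast that the transition state would be central does not hold: judged by how far the bond changes have come, the transition state is early.

Which of the two breaking bonds goes when? For the carbon-carbon bond, C5-C1 is half changed at 34% of the stretch of the path in which the bonds change, and for the hydroxyl bond, H7-O7 is half changed at 59% of that stretch. Turning to the sequence: the blind forecast that H7-O7 would change before C5-C1 along the path does not hold: along the path H7-O7 lags behind C5-C1. The hydrogen has two bonds to follow, and along the path H7-O7 and O6-H7 change together.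

The blind forecast that the path would run in two stages does not hold: the path has a single stage.

How high is the top? The saddle point stands for a barrier in electronic energy above the complex of the two partners at B3LYP-D3(BJ)/def2-SVP in the gas phase that comes to 50.8 kcal/mol. Beside it, on the same geometry, we write a barrier in electronic energy above the complex of the two partners at ωB97M-V/def2-TZVP//B3LYP-D3(BJ)/def2-SVP in the gas phase that comes to 59.8 kcal/mol. As for the height, the blind forecast of 34.0 kcal/mol for the barrier in electronic energy above the complex of the two partners at B3LYP-D3(BJ)/def2-SVP in the gas phase came out 16.8 kcal/mol too low.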